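Which groups sit on the reacting atoms? You can read them straight off the drawing: `COC(=O)c1ccc([CH2:2][C:8][O:7]C)cc1>>COC(=O)c1ccc(/[CH:2]=[CH:8]/[O:7]C)cc1`. The step drawn here, read from left to right, is a 1,2-shift of hydrogen in a singlet carbene.

What stands on the reactant side? A carbene: C8 has two bonds and no hydrogen, and a methoxy group is attached to it through O7. Next to it lies C2, a methylene carbon that carries H2 and one further hydrogen and is attached to a benzene ring. Across that ring, at the para position, you find a methyl ester group. What stands on the product side? An alkene, with the methoxy group on one end and the substituted benzene ring on the other, the two groups drawn trans across the double bond. The reacting atoms are H2, C2 and C8, so let us count the bonds between them. Which bond is new? H2-C8 forms, and C8 now bears a hydrogen. Which bond is gone? H2-C2 breaks. And what becomes of the link between the two carbons? C2-C8 rises to a double bond. Each carbon of that double bond bears one hydrogen on the product side.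

Geometries, harmonic frequencies and energies are all computed at B3LYP-D3(BJ)/def2-SVP in the gas phase; for both reaction energies the reactant side's energy is taken off the product side's: a difference between the reactant and the product, each at its lowest located minimum; throughout this class one molecule becomes another; free energies are for ideal gases at 298.15 K, each species at 1 atm. This step has an electronic reaction energy of -56.0 kcal/mol; in free energy it stands at -53.3 kcal/mol: a correction of +2.7 kcal/mol. By itself the entropy term is +0.8 kcal/mol: no molecule is gained or lost, so little free motion is traded for vibration or back; beside the entropy term stands +1.9 kcal/mol of zero-point energy and thermal enthalpy. Leaving the class aside and counting all 14,077 computed steps in which one molecule becomes another, none larger than 26 non-hydrogen atoms, 0.0 kcal/mol is the median correction, and from -1.7 kcal/mol to +2.8 kcal/mol lie four in five; for any such step of a class not counted here the electronic reaction energy stands as the estimate; margin 2.8 kcal/mol. Among 117 counted steps of this class the median correction is +1.7 kcal/mol; +0.3 kcal/mol to +2.8 kcal/mol holds four in five; this step lies inside that range. The finer rule puts the reaction energy in free energy of a further step of the class at its electronic reaction energy plus 1.7 kcal/mol, margin 1.4 kcal/mol, that range's farthest reach from its median; such a margin covers the correction alone and says nothing of how accurate either reaction energy is. Worked on this step, the rule by the count of molecules keeps -56.0 kcal/mol; computed: -53.3 kcal/mol; 2.7 kcal/mol apart, inside the count's margin of 2.8 kcal/mol. The class's rule yields -56.0 kcal/mol plus 1.7 kcal/mol, that is -54.3 kcal/mol, and leaves 1.0 kcal/mol to the computed -53.3 kcal/mol: inside the class's margin of 1.4 kcal/mol; of the two the class's rule lands nearer.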